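I start with the drawing. `CO/[CH:7]=[CH:3]/[CH:2]=[CH2:5]` carries a methoxy group on C7, at one end of the chain C7, C3, C2, C5. C3 and C2 are the inner carbons, and C5 is a bare methylene end. `FC(F)[CH:9]=[O:1]` carries a difluoromethyl group on C9, and C9 is double-bonded to O1.

There are two ways to join them. The meta way is `CO/[CH:7]=[CH:3]/[CH:2]=[CH2:5].FC(F)[CH:9]=[O:1]>>CO[C@@H:7]1[CH:3]=[CH:2][CH2:5][C@@H:9](C(F)F)[O:1]1`. Here C5-C9 forms and C7-O1 forms, and C7 ends up with two oxygens on it. The ortho way is `CO/[CH:7]=[CH:3]/[CH:2]=[CH2:5].FC(F)[CH:9]=[O:1]>>CO[C@@H:7]1[CH:3]=[CH:2][CH2:5][O:1][C@H:9]1C(F)F`. Here C7-C9 forms and C5-O1 forms. In both, C9-O1, C7-C3 and C2-C5 drop to single bonds, and C3-C2 rises to a double bond. Each way comes in an exo and an endo form, which makes four paths. The reacting atoms form a ring of six atoms at each transition state.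

Now the forecast from the structures alone. The forecaster reasoned that the methoxy group would push electron density to the far end of the diene. It reasoned that C5 would be the most nucleophilic carbon. The forecaster thought that the difluoromethyl group would make C9 even more electrophilic. The forecaster argued that pairing C5 with C9 would bring together the largest coefficients on both partners. It expected that the methoxy oxygen would stabilise positive charge developing at C7. The forecaster expected that the ortho paths would pair mismatched ends and lose the acetal stabilisation. The forecaster expected that within each regiochemistry the endo arrangement would be slightly favoured. It argued that the polarised carbon-fluorine bonds could interact favourably with the diene. The forecaster judged that the barriers would rise in the order endo meta, exo meta, endo ortho, exo ortho.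

The level is ωB97M-V/def2-TZVP//B3LYP-D3(BJ)/def2-SVP in the gas phase, the energies are given in electronic energy and a barrier is counted from the separated molecules, unless something else is named. The blind forecast that the barriers would rise in the order the endo meta path, the exo meta path, the endo ortho path and the exo ortho path holds as far as the calculation tells them apart: in rising order of the barrier in electronic energy above the separated molecules at ωB97M-V/def2-TZVP//B3LYP-D3(BJ)/def2-SVP in the gas phase: the endo meta path, 12.0 kcal/mol, and the exo meta path, 13.0 kcal/mol, about the same; the endo ortho path, 24.3 kcal/mol; the exo ortho path, 26.0 kcal/mol.

I take the two meta paths next. The barrier in electronic energy above the separated molecules at ωB97M-V/def2-TZVP//B3LYP-D3(BJ)/def2-SVP in the gas phase of the endo meta path and that of the exo meta path lie 1.0 kcal/mol apart, which counts as about the same. I commit to that: the endo meta path and the exo meta path lie too close to name a winner. Then the ortho paths against the endo meta path. The barrier in electronic energy above the separated molecules at ωB97M-V/def2-TZVP//B3LYP-D3(BJ)/def2-SVP in the gas phase of the endo ortho path lies 12.3 kcal/mol above that of the endo meta path. The barrier in electronic energy above the separated molecules at ωB97M-V/def2-TZVP//B3LYP-D3(BJ)/def2-SVP in the gas phase of the exo ortho path lies 14.0 kcal/mol above that of the endo meta path.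

Now I look inside the transition states. By bond order is meant the Wiberg bond order in the IAO basis, by charge the IAO charge, at B3LYP-D3(BJ)/def2-SVP.

I begin with the exo meta path. C5-C9 has covered 47% of the way to its product bond order at the transition state of the exo meta path, and C7-O1 has covered 22% of the way to its product bond order. C5-C9 is further along than C7-O1 at the transition state of the exo meta path. The transition state of the exo meta path is early.

On to its endo partner. C5-C9 has covered 47% of the way to its product bond order at the transition state of the endo meta path, and C7-O1 has covered 21% of the way to its product bond order. At the transition state of the endo meta path, C7-O1 is less advanced than C5-C9. The transition state of the endo meta path is early.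

I switch to the ortho bonds. C7-C9 has covered 42% of the way to its product bond order at the transition state of the exo ortho path, and C5-O1 has covered 42% of the way to its product bond order. C7-C9 and C5-O1 are about equally far along at the transition state of the exo ortho path. The transition state of the exo ortho path is central.

The last of the four is endo ortho. C7-C9 has covered 45% of the way to its product bond order at the transition state of the endo ortho path, and C5-O1 has covered 41% of the way to its product bond order. The transition state of the endo ortho path is central.

What differs between the four? I check the carbonyl atoms, C9 to begin with. In rising order of the charge on C9 at the transition state: the endo ortho path, 0.08 e, and the exo ortho path, 0.08 e, about the same; the exo meta path, 0.13 e, and the endo meta path, 0.14 e, about the same.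

Does the charge on C9 go along with the barrier?

Among the four paths, in every pair that differs in both, the lower barrier in electronic energy above the separated molecules at ωB97M-V/def2-TZVP//B3LYP-D3(BJ)/def2-SVP in the gas phase goes with the more positive charge on C9 at the transition state; in one further pair the barrier differs though that charge does not.

I turn to O1. In rising order of the charge on O1 at the transition state: the endo meta path, -0.51 e, and the exo meta path, -0.50 e, about the same; the endo ortho path, -0.43 e, and the exo ortho path, -0.41 e, about the same.

Does the charge on O1 go along with the barrier?

Among the four paths, in every pair that differs in both, the lower barrier in electronic energy above the separated molecules at ωB97M-V/def2-TZVP//B3LYP-D3(BJ)/def2-SVP in the gas phase goes with the more negative charge on O1 at the transition state; in one further pair the barrier differs though that charge does not.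

Now the relaxed products. I start from a reaction energy of -38.0 kcal/mol in electronic energy between the separate, relaxed molecules of the two sides at ωB97M-V/def2-TZVP//B3LYP-D3(BJ)/def2-SVP in the gas phase on the exo meta path. Beside it stands a reaction energy of -35.3 kcal/mol in electronic energy between the separate, relaxed molecules of the two sides at ωB97M-V/def2-TZVP//B3LYP-D3(BJ)/def2-SVP in the gas phase on the endo meta path. On the ortho side I find a reaction energy of -27.8 kcal/mol in electronic energy between the separate, relaxed molecules of the two sides at ωB97M-V/def2-TZVP//B3LYP-D3(BJ)/def2-SVP in the gas phase on the endo ortho path. Its partner shows a reaction energy of -26.8 kcal/mol in electronic energy between the separate, relaxed molecules of the two sides at ωB97M-V/def2-TZVP//B3LYP-D3(BJ)/def2-SVP in the gas phase on the exo ortho path.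

Does the reaction energy go along with the barrier?

Among the four paths, in every pair that differs in both, the lower barrier in electronic energy above the separated molecules at ωB97M-V/def2-TZVP//B3LYP-D3(BJ)/def2-SVP in the gas phase goes with the lower reaction energy between the separate, relaxed molecules of the two sides; in one further pair the barrier differs though the reaction energy does not.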